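How high is the barrier of this step, and how far does that number differ from one level of theory to the next?

Begin with the ring of atoms in which the bonds change, and take the step as drawn: `Clc1ccccc1[C:9]#[N+:8][O-:1].COC[C:6]#[CH:4]>>COC[c:6]1[c:9](-c2ccccc2Cl)[n:8][o:1][cH:4]1`. At the saddle point the reacting atoms form a ring of five atoms: C9, N8, O1, C4 and C6. As drawn, from left to right, this step is a 1,3-dipolar cycloaddition of a nitrile oxide to an alkyne. Three of those atoms come from the chlorinated molecule: C9 bears the chlorophenyl group and is triply bonded to N8, which carries the positive charge, and O1 carries the negative one. The other two come from the alkyne, where C6 bears the methoxymethyl group and C4 bears a hydrogen. Two bonds form, C9-C6 and O1-C4, and each substituent stays on its own carbon in the product.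

Two questions are open now. How high is the saddle point above the two separate molecules? And what does each level of theory give for that barrier and for the reaction energy?

Let us settle the convention: the level is B3LYP-D3(BJ)/def2-SVP in the gas phase, the energies are given in electronic energy and a barrier is counted from the separated molecules, unless something else is named. The saddle point and the minima on both sides were optimised at that level, and each other level here is a single point on those geometries.

The climb to the saddle point comes out as a barrier of 8.3 kcal/mol in electronic energy above the separated molecules at B3LYP-D3(BJ)/def2-SVP in the gas phase. For the whole step the calculation arrives at a reaction energy of -80.6 kcal/mol in electronic energy between the separate, relaxed molecules of the two sides at B3LYP-D3(BJ)/def2-SVP in the gas phase.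

Take next the level that keeps the functional and changes the basis set. Here the saddle point stands at a barrier of 12.5 kcal/mol in electronic energy above the separated molecules at B3LYP-D3(BJ)/def2-TZVP//B3LYP-D3(BJ)/def2-SVP in the gas phase. Put against the starting level, from B3LYP-D3(BJ)/def2-SVP to B3LYP-D3(BJ)/def2-TZVP//B3LYP-D3(BJ)/def2-SVP the barrier, counted from the separated molecules, rises by 4.2 kcal/mol; both barriers are in electronic energy in the gas phase. The step as a whole comes to a reaction energy of -73.4 kcal/mol in electronic energy between the separate, relaxed molecules of the two sides at B3LYP-D3(BJ)/def2-TZVP//B3LYP-D3(BJ)/def2-SVP in the gas phase.

What remains is the level with another functional. For the saddle point it gives a barrier of 17.1 kcal/mol in electronic energy above the separated molecules at M06-2X/def2-TZVP//B3LYP-D3(BJ)/def2-SVP in the gas phase. Against the starting level, from B3LYP-D3(BJ)/def2-SVP to M06-2X/def2-TZVP//B3LYP-D3(BJ)/def2-SVP the barrier, counted from the separated molecules, rises by 8.8 kcal/mol; both barriers are in electronic energy in the gas phase. The step as a whole then comes to a reaction energy of -78.3 kcal/mol in electronic energy between the separate, relaxed molecules of the two sides at M06-2X/def2-TZVP//B3LYP-D3(BJ)/def2-SVP in the gas phase.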